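`Fc1c(F)c(F)c([C@H:4]([CH:6]=[CH2:2])[O:7][C:8](C(Cl)(Cl)Cl)=[NH:3])c(F)c1F`

The pentafluorophenyl ring sits on C4, which also bears O7 and the alkene carbon C6, itself doubly bonded to the terminal C2, and the trichloromethyl group sits on C8, between O7 and the imine nitrogen N3: `Fc1c(F)c(F)c([C@H:4]([CH:6]=[CH2:2])[O:7][C:8](C(Cl)(Cl)Cl)=[NH:3])c(F)c1F>>Fc1c(F)c(F)c(/[CH:4]=[CH:6]\[CH2:2][NH:3][C:8](C(Cl)(Cl)Cl)=[O:7])c(F)c1F`.

The step drawn here, read from left to right, is a [3,3]-sigmatropic rearrangement of an allylic imidate to an amide (the Overman type).

As drawn, N3-C2 forms and O7-C4 breaks. C8-O7 rises to a double bond and C4-C6 rises to a double bond, while N3-C8 drops to a single bond and C6-C2 drops to a single bond. At the transition state the reacting atoms form a ring of six atoms, a chair.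

The forecaster reasoned that a much stronger carbon-oxygen double bond would replace the carbon-nitrogen double bond of the imidate. It expected the new C4-C6 double bond to gain from conjugation with the ring. It expected the cis geometry to cost part of that conjugation, since the ortho fluorines should turn the ring out of the alkene plane. The forecaster concluded that the step should be clearly exothermic.

The forecaster pictured some positive character at C4 in the transition state. It judged the nitrogen a weak nucleophile toward the unactivated alkene. It reasoned that the electron-withdrawing pentafluorophenyl group could not stabilize that charge and would push the barrier up. It expected the chair leading to the cis product to place the aryl group pseudoaxially, at some extra cost.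

Unless something else is named, an energy here is an electronic energy at ωB97M-V/def2-TZVP on geometries from B3LYP-D3(BJ)/def2-SVP in the gas phase, and a barrier is counted from the reactant at its lowest located minimum. The bare electronic energy comes first, and the calculation gives a barrier in electronic energy above the reactant at its lowest located minimum at ωB97M-V/def2-TZVP//B3LYP-D3(BJ)/def2-SVP in the gas phase that comes to 38.0 kcal/mol. The blind forecast of 30.0 kcal/mol for the barrier in electronic energy above the reactant at its lowest located minimum at ωB97M-V/def2-TZVP//B3LYP-D3(BJ)/def2-SVP in the gas phase came out 8.0 kcal/mol too low.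

Zero-point energy is the vibrational energy that a molecule keeps even at absolute zero. With that term the saddle point stands at a barrier in electronic energy with zero-point energy above the reactant at its lowest located minimum at ωB97M-V/def2-TZVP//B3LYP-D3(BJ)/def2-SVP in the gas phase that comes to 36.9 kcal/mol. Enthalpy brings a barrier in enthalpy above the reactant at its lowest located minimum at ωB97M-V/def2-TZVP//B3LYP-D3(BJ)/def2-SVP in the gas phase that comes to 36.4 kcal/mol. The harmonic treatment of free energy yields a barrier in free energy (harmonic, 1 atm) above the reactant at its lowest located minimum at ωB97M-V/def2-TZVP//B3LYP-D3(BJ)/def2-SVP in the gas phase that comes to 38.6 kcal/mol. Another treatment of the low modes leads to a barrier in free energy (low modes after Grimme, 1 atm) above the reactant at its lowest located minimum at ωB97M-V/def2-TZVP//B3LYP-D3(BJ)/def2-SVP in the gas phase that comes to 37.9 kcal/mol. The standard state comes next, and the harmonic treatment has a barrier in free energy (harmonic, 1 M) above the reactant at its lowest located minimum at ωB97M-V/def2-TZVP//B3LYP-D3(BJ)/def2-SVP in the gas phase that comes to 38.6 kcal/mol. The low-mode treatment at that standard state has a barrier in free energy (low modes after Grimme, 1 M) above the reactant at its lowest located minimum at ωB97M-V/def2-TZVP//B3LYP-D3(BJ)/def2-SVP in the gas phase that comes to 37.9 kcal/mol.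

The same structures can also be taken to other levels. Keeping the structures of the saddle point and of the minima on both sides as B3LYP-D3(BJ)/def2-SVP gave them, the barrier in electronic energy above the reactant at its lowest located minimum in the gas phase is 29.3 kcal/mol at B3LYP-D3(BJ)/def2-SVP, 35.0 kcal/mol at B3LYP/6-31G(d), 37.6 kcal/mol at M06-2X/6-311+G(d,p) and 38.0 kcal/mol at ωB97M-V/def2-TZVP. Set against the level of the geometries, in electronic energy in the gas phase, the change from B3LYP-D3(BJ)/def2-SVP to B3LYP/6-31G(d)//B3LYP-D3(BJ)/def2-SVP raises the barrier, counted from the reactant at its lowest located minimum, by 5.7 kcal/mol. In the same comparison, in electronic energy in the gas phase, the change from B3LYP-D3(BJ)/def2-SVP to M06-2X/6-311+G(d,p)//B3LYP-D3(BJ)/def2-SVP raises the barrier, counted from the reactant at its lowest located minimum, by 8.3 kcal/mol.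

Solvent enters last. Going from the gas phase to a conductor-like polarizable continuum model of acetonitrile at B3LYP-D3(BJ)/def2-SVP, in electronic energy, lowers the barrier, counted from the reactant at its lowest located minimum, by 2.2 kcal/mol. Beside that result, going from the gas phase to the SMD (solvation model based on density) continuum model of acetonitrile at B3LYP-D3(BJ)/def2-SVP, in electronic energy, lowers the barrier, counted from the reactant at its lowest located minimum, by 2.4 kcal/mol. The other solvent is treated in the same two ways. Here going from the gas phase to a conductor-like polarizable continuum model of toluene at B3LYP-D3(BJ)/def2-SVP, in electronic energy, lowers the barrier, counted from the reactant at its lowest located minimum, by 1.1 kcal/mol. In its second model, going from the gas phase to the SMD (solvation model based on density) continuum model of toluene at B3LYP-D3(BJ)/def2-SVP, in electronic energy, moves the barrier, counted from the reactant at its lowest located minimum, by 1.0 kcal/mol, which counts as about the same.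

The path ends with a reaction energy in electronic energy between the minima at the two ends of the path at ωB97M-V/def2-TZVP//B3LYP-D3(BJ)/def2-SVP in the gas phase that comes to -21.8 kcal/mol. The geometry level has a reaction energy in electronic energy between the minima at the two ends of the path at B3LYP-D3(BJ)/def2-SVP in the gas phase that comes to -26.9 kcal/mol. The calculation also shows a reaction energy in electronic energy between the separate, relaxed molecules of the two sides at ωB97M-V/def2-TZVP//B3LYP-D3(BJ)/def2-SVP in the gas phase that comes to -20.3 kcal/mol. The blind forecast of -17.0 kcal/mol for the reaction energy in electronic energy between the separate, relaxed molecules of the two sides at ωB97M-V/def2-TZVP//B3LYP-D3(BJ)/def2-SVP in the gas phase came out 3.3 kcal/mol too high.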